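Let us start with what stands on the board. The reactant `O[C:5]1=[CH:9][CH2:7][O:2]N[CH:4]=[CH:1]1` is a seven-membered ring. O2 sits in it between the nitrogen and the methylene carbon C7. C7 is joined to C9, and C9 is drawn with a double bond to C5, the carbon that bears the hydroxyl group. On the other side of the nitrogen we find C4, drawn with a double bond to C1, and C1 is joined to C5. In the product `O/[C:5](=[CH:1]/[CH:4]1N[O:2]1)[CH:9]=[CH2:7]` the large ring is gone: O2, the nitrogen and C4 make a three-membered ring, and C7 has become the end of a vinyl group.

So we can write down the bookkeeping. C4-O2 forms and C7-O2 breaks. C4-C1 drops to a single bond, C5-C1 rises to a double bond, C5-C9 drops to a single bond, and C9-C7 rises to a double bond. The reacting atoms O2, C4, C1, C5, C9 and C7 form a ring of six atoms in the transition state.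

What would one expect from the drawing alone? The forecaster reasoned that stretching C7-O2 would put positive character on C7, spread over the neighbouring double bond and helped by the hydroxyl group. It thought that this made a good leaving arrangement, so the breaking bond should run ahead. The forecaster judged that closing a three-membered ring with two heteroatoms would be costly, so C4-O2 should lag. The path was therefore expected to show a stretch of the old bond and then a separate closing motion, two stages through a single saddle. The forecaster argued that the step should be uphill, and that the transition state should therefore lie late. The forecaster concluded that breaking a carbon-oxygen single bond while building such a small ring should give a high barrier.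

Now we walk along the path. Two conventions before we begin: energies are given in electronic energy at B3LYP-D3(BJ)/def2-SVP in the gas phase, unless something else is named, and a barrier is counted from the minimum at the reactant end of the path. Also, the bond orders are of Wiberg's kind, in the IAO basis and the charges are IAO charges.

We look at the two bonds to O2 at the start of the stretch: 3% into the stretch of the path in which the bonds change, the electronic energy at B3LYP-D3(BJ)/def2-SVP in the gas phase stands at 14.3 kcal/mol above the minimum at the reactant end of the path; C4-O2 is 2.13 Å long (bond order 0.06), C7-O2 is 1.60 Å long (0.84).

Where does the saddle stand on this stretch? The calculation says that the transition state lies at 55% of the stretch of the path in which the bonds change. On the position of the saddle: the blind forecast that the transition state would be late does not hold: judged by how far the bond changes have come, the transition state is central.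

How high is it? The calculation gives a barrier in electronic energy above the minimum at the reactant end of the path at B3LYP-D3(BJ)/def2-SVP in the gas phase that comes to 42.7 kcal/mol. Beside it the calculation gives a barrier in electronic energy above the minimum at the reactant end of the path at ωB97M-V/def2-TZVP//B3LYP-D3(BJ)/def2-SVP in the gas phase that comes to 45.1 kcal/mol. On the height: the blind forecast of 42.0 kcal/mol for the barrier in electronic energy above the minimum at the reactant end of the path at B3LYP-D3(BJ)/def2-SVP in the gas phase lies 0.7 kcal/mol under the calculated value and counts as a hit.

Next we ask how the two bonds to O2 share the stretch. According to the calculation, C7-O2 is half changed at 48% of the stretch of the path in which the bonds change, and C4-O2 is half changed at 53% of that stretch. On the sequence: the blind forecast that C7-O2 would change before C4-O2 along the path stays open: the calculation does not settle it. On the shape of the path: the forecast that the path would run in two stages does not hold: the path runs in one stage.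

What remains is the product end, where we look once again at O2 and its two carbon partners: 100% into the stretch of the path in which the bonds change, the electronic energy at B3LYP-D3(BJ)/def2-SVP in the gas phase stands at 28.2 kcal/mol above the minimum at the reactant end of the path; C4-O2 is 1.43 Å long (bond order 0.90), C7-O2 is 2.29 Å long (0.09).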